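`O[C:7](O[N:3]=[CH2:9])=[O:8]`

The bonds at stake are C7-N3, C9-O8, C7-O8 and C9-N3, all labelled in `O[C:7](O[N:3]=[CH2:9])=[O:8]>>O[C@@:7]12O[N:3]1[CH2:9][O:8]2`. A carbon-nitrogen bond forms, a carbon-oxygen bond forms, a carbon-nitrogen double bond becomes a single bond and a carbon-oxygen double bond becomes a single bond: this pattern the step shares with the other members of its class, steps that start from one molecule, all from two public data sets, all recomputed alike. The class takes in which changing bonds share an atom and leaves out all else in a structure; in size the members go up to 8 non-hydrogen atoms. The reactant `[CH2:9]=[N:3]O[C:7](=[O:8])O` is a carbonic acid monoester of formaldehyde oxime. C7 is the carbonyl carbon: it carries O8 as a double-bonded oxygen, a hydroxyl group, and an unlabelled oxygen that links it to N3. N3 has that oxygen on one side and a double bond to C9 on the other, and C9 is a methylene end with two hydrogens. C7-N3 forms across the linking oxygen, and C9-O8 forms between the methylene carbon and the carbonyl oxygen. C7-O8 drops to a single bond, and C9-N3 drops to a single bond. At the saddle point the reacting atoms make a ring of four atoms. The product `O[C@:7]12[O:8][CH2:9][N:3]1O2` is a bicyclic molecule: a three-membered ring of C7, N3 and the linking oxygen shares the new C7-N3 bond with a four-membered ring of C7, N3, C9 and O8. C7 now carries three oxygens and N3, N3 has three single bonds, and C9 carries N3, O8 and two hydrogens. Counted from the minimum at the reactant end of the path: electronic energies, gas phase, geometries from B3LYP-D3(BJ)/def2-SVP throughout. This step's barrier reads 59.3 kcal/mol at B3LYP/def2-SVP and 59.6 kcal/mol at B3LYP-D3(BJ)/def2-SVP, a move by +0.3 kcal/mol. In its class, 36 steps computed alike, the same change comes to -0.1 kcal/mol in the median and to between -0.9 kcal/mol and +0.3 kcal/mol in eight of ten: this step lies at the upper edge of that span. The class's median move is small, -0.1 kcal/mol, so it is the allowance that counts; what carries over to a next step computed alike is the barrier at B3LYP/def2-SVP plus the class's median, with an allowance of 0.8 kcal/mol, as an estimate of the barrier at B3LYP-D3(BJ)/def2-SVP: eight of ten or more of the counted steps lay inside. Taken as it is, this step's barrier at B3LYP/def2-SVP misses the one at B3LYP-D3(BJ)/def2-SVP by 0.3 kcal/mol; the sum with the median, 59.2 kcal/mol, is 0.4 kcal/mol off, within the allowance; on this step the median added makes the miss larger, not smaller. This step is one of the 36 steps counted.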